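What did the forecaster have to go on? The drawn structures, the list of bonds that change, the level and the medium. It had no energy, no length and no bond order.

I start where it started, with `C[CH2:7][OH:1].[H]/[N:4]=[CH:5]/N(N)N>>C[CH:7]=[O:1].NN(N)[CH2:5][NH2:4]`. Partner A is `C[CH2:7][OH:1]`, which bears O1, C7, H1 and H7, and partner B is `[H]/[N:4]=[CH:5]/N(N)N`, which bears N4 and C5. I read the changes off the drawing. H7 leaves C7 and goes to C5. H1 leaves O1 and goes to N4. C7-H7 breaks and O1-H1 breaks. H7-C5 forms and H1-N4 forms. The reacting atoms close a ring of six atoms at the transition state. I commit to that frame and move on.

Now the forecaster's reasoning. The forecaster pictured H7 moving as a hydride and H1 moving as a proton. It reasoned that the two transfers would be coupled. The forecaster thought the nitrogen substituent with its two amino groups would feed electron density into the carbon-nitrogen double bond, and that this should raise the barrier. It reasoned that two strong bonds to hydrogen would have to break at once with only partial compensation. The barrier was therefore expected to be high. On geometry, the forecaster argued that the proton transfer between the heteroatoms would be the more advanced one. The proton was expected to sit close to midway between O1 and N4. H7 was expected to be still shared between the two carbons, and the forming H7-C5 bond was expected to be the longer of the two new bonds. The forecaster judged both new bonds to be about equally part-made and concluded that the transition state would be central.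

Now I take the calculation, one item at a time. Geometry comes before energy. I begin with the hydride side, where the optimised saddle point has H7-C5 at 1.47 Å at the transition state and C7-H7 at 1.34 Å. The forecast of 1.45 Å for H7-C5 was 0.02 Å too short, which counts as a hit. Next the proton side, where I find H1-N4 at 1.07 Å and O1-H1 at 1.62 Å. On this length, the forecast of 1.30 Å for H1-N4 was 0.23 Å too long.

Next question: how high is the climb? I fix the convention once: barriers are counted from the complex of the two partners; unless something else is named they are given in electronic energy, in the gas phase, at M06-2X/def2-TZVP//B3LYP-D3(BJ)/def2-SVP. With that settled, the calculation gives a barrier of 41.3 kcal/mol in electronic energy above the complex of the two partners at M06-2X/def2-TZVP//B3LYP-D3(BJ)/def2-SVP in the gas phase. For the barrier, then: the blind forecast of 38.0 kcal/mol for the barrier in electronic energy above the complex of the two partners at M06-2X/def2-TZVP//B3LYP-D3(BJ)/def2-SVP in the gas phase was 3.3 kcal/mol too low.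

One question is left. How far have the bonds come at the saddle point? A definition is needed here: by bond order is meant the Wiberg bond order in the IAO basis, by charge the IAO charge, at B3LYP-D3(BJ)/def2-SVP. On the proton side, O1-H1 stands at 83% of its change in bond order at the transition state, and H1-N4 stands at 81% of its change in bond order. On the hydride side, C7-H7 stands at 46% of its change in bond order, and H7-C5 stands at 42% of its change in bond order. The two new bonds are thus less equally part-made than the forecaster judged, with H1-N4 well ahead of H7-C5. Over all four, the four forming and breaking bonds have made 63% of their change in bond order on average. As to where the saddle point lies on the path, the blind forecast that the transition state would be central does not hold: the transition state is late.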